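Student: How high is the barrier of this step, and how far does the number differ from one level of theory to another?

Tutor: Begin with the structures: `Br[C:2]([CH:1]=[CH2:6])=[CH2:5].c1ccc(CC[CH:4]=[O:7])cc1>>Br[C:2]1=[CH:1][CH2:6][C@@H:4](CCc2ccccc2)[O:7][CH2:5]1`. Bromine sits on C2, which is bonded to C1 and C5. C5 and C6 are the two methylene ends. C4 is the aldehyde carbon, with O7 as its oxygen, and it carries a two-carbon chain that ends in a phenyl ring. Two bonds must form: C6-C4 and C5-O7. C1-C2 rises to a double bond. C6-C1 drops to a single bond, C2-C5 drops to a single bond, and C4-O7 drops to a single bond. As drawn, from left to right, this step is a hetero-Diels-Alder reaction of a diene with a heterodienophile.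

The saddle point and the minima on both sides were optimised at B3LYP-D3(BJ)/def2-SVP, and every other level is a single point on those geometries. At the saddle point the reacting atoms form a ring of six atoms, and the shape is endo. How high does that saddle point stand? And how far apart are the levels?

Unless the sentence names something else, read every energy as electronic energy at B3LYP-D3(BJ)/def2-SVP in the gas phase and every barrier as measured from the separated molecules. The climb to the saddle point comes out as a barrier of 22.2 kcal/mol at B3LYP-D3(BJ)/def2-SVP in the gas phase, in electronic energy, above the separated molecules. With the dispersion term taken away, the calculation gives a barrier of 32.9 kcal/mol at B3LYP/def2-SVP//B3LYP-D3(BJ)/def2-SVP in the gas phase, in electronic energy, above the separated molecules. A change of basis set brings a barrier of 26.1 kcal/mol at B3LYP-D3(BJ)/def2-TZVP//B3LYP-D3(BJ)/def2-SVP in the gas phase, in electronic energy, above the separated molecules. A change of functional brings a barrier of 20.7 kcal/mol at PBE0-D3(BJ)/def2-SVP//B3LYP-D3(BJ)/def2-SVP in the gas phase, in electronic energy, above the separated molecules. With both changed, the same geometries yield a barrier of 23.3 kcal/mol at PBE0-D3(BJ)/def2-TZVP//B3LYP-D3(BJ)/def2-SVP in the gas phase, in electronic energy, above the separated molecules.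

Now the step as a whole, from one side of the arrow to the other. Its energy starts with a -28.9 kcal/mol reaction energy at B3LYP-D3(BJ)/def2-SVP in the gas phase, in electronic energy, between the separate, relaxed molecules of the two sides. Next comes a -22.0 kcal/mol reaction energy at B3LYP/def2-SVP//B3LYP-D3(BJ)/def2-SVP in the gas phase, in electronic energy, between the separate, relaxed molecules of the two sides. The change of basis set brings a -22.4 kcal/mol reaction energy at B3LYP-D3(BJ)/def2-TZVP//B3LYP-D3(BJ)/def2-SVP in the gas phase, in electronic energy, between the separate, relaxed molecules of the two sides. The change of functional brings a -37.4 kcal/mol reaction energy at PBE0-D3(BJ)/def2-SVP//B3LYP-D3(BJ)/def2-SVP in the gas phase, in electronic energy, between the separate, relaxed molecules of the two sides. With both changed, the entry is a -32.7 kcal/mol reaction energy at PBE0-D3(BJ)/def2-TZVP//B3LYP-D3(BJ)/def2-SVP in the gas phase, in electronic energy, between the separate, relaxed molecules of the two sides.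

What separates each barrier from the one at the geometry's own level? Take the dispersion term alone: at B3LYP-D3(BJ)/def2-SVP, in electronic energy, the D3(BJ) dispersion term lowers the barrier, counted from the separated molecules, by 10.7 kcal/mol. For the change of basis set, set against B3LYP-D3(BJ)/def2-SVP, B3LYP-D3(BJ)/def2-TZVP//B3LYP-D3(BJ)/def2-SVP raises the barrier, counted from the separated molecules, by 3.9 kcal/mol; both barriers are in electronic energy in the gas phase. For the change of functional, set against B3LYP-D3(BJ)/def2-SVP, PBE0-D3(BJ)/def2-SVP//B3LYP-D3(BJ)/def2-SVP lowers the barrier, counted from the separated molecules, by 1.5 kcal/mol; both barriers are in electronic energy in the gas phase. With both changed, set against B3LYP-D3(BJ)/def2-SVP, PBE0-D3(BJ)/def2-TZVP//B3LYP-D3(BJ)/def2-SVP raises the barrier, counted from the separated molecules, by 1.1 kcal/mol; both barriers are in electronic energy in the gas phase.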